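`CN(C)/[CH:2]=[CH:8]/[CH:9]=[CH2:4].C/[CH:5]=[CH:1]/[N+](=O)[O-]`

The bonds of this cycloaddition change within a ring of six atoms, C4, C9, C8, C2, C5 and C1, and the saddle point located is the exo one. The diene `CN(C)/[CH:2]=[CH:8]/[CH:9]=[CH2:4]` contributes four of them, with the dimethylamino group on C2 and an unsubstituted methylene end at C4. The alkene `C/[CH:5]=[CH:1]/[N+](=O)[O-]` contributes C1, which bears the nitro group, and C5, which bears the methyl group. As drawn, two bonds form, C4-C1 and C2-C5. C4-C9, C8-C2 and C1-C5 each drop to a single bond, and C9-C8 rises to a double bond, which gives the cyclohexene `C[C@@H]1[C@H](N(C)C)C=CC[C@H]1[N+](=O)[O-]`.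

The structures leave several things open. How high does this saddle point lie? From which starting point is that height counted? What does the number become when the same geometries are evaluated by other methods? A convention has to be fixed at the outset: the level is ωB97M-V/def2-TZVP//B3LYP-D3(BJ)/def2-SVP in the gas phase and the energies are given in electronic energy, unless something else is named; a barrier is counted from the separated molecules.

Under that convention the calculation gives a barrier in electronic energy above the separated molecules at ωB97M-V/def2-TZVP//B3LYP-D3(BJ)/def2-SVP in the gas phase that comes to 18.1 kcal/mol. Two molecules that react with each other offer a second legitimate starting point for the count. For the same saddle point the computation then yields a barrier in electronic energy above the complex of the two partners at ωB97M-V/def2-TZVP//B3LYP-D3(BJ)/def2-SVP in the gas phase that comes to 22.2 kcal/mol. As for the distance between the two starting points, counted from the complex of the two partners the barrier in electronic energy at B3LYP-D3(BJ)/def2-SVP in the gas phase is 6.8 kcal/mol higher than counted from the separated molecules. One caution: in a basis of this size each partner borrows the other's basis functions once the two are close, which lowers the complex and the transition state by a few kcal/mol against the separated molecules (basis-set superposition).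

The remaining question concerns the choice of method, with the structures held fixed. Here on the geometries optimised at B3LYP-D3(BJ)/def2-SVP, the saddle point's and those of the minima on both sides, the barrier in electronic energy above the separated molecules in the gas phase comes to 11.4 kcal/mol at B3LYP-D3(BJ)/def2-SVP, 9.1 kcal/mol at PBE0-D3(BJ)/def2-SVP, 13.2 kcal/mol at PBE0-D3(BJ)/def2-TZVP, 14.6 kcal/mol at ωB97X-D/def2-SVP and 18.1 kcal/mol at ωB97M-V/def2-TZVP. Each of these values can also be stated as a shift. For one functional, set against B3LYP-D3(BJ)/def2-SVP, PBE0-D3(BJ)/def2-SVP//B3LYP-D3(BJ)/def2-SVP lowers the barrier, counted from the separated molecules, by 2.2 kcal/mol, both in electronic energy in the gas phase. For the same functional again, set against B3LYP-D3(BJ)/def2-SVP, PBE0-D3(BJ)/def2-TZVP//B3LYP-D3(BJ)/def2-SVP raises the barrier, counted from the separated molecules, by 1.9 kcal/mol, both in electronic energy in the gas phase. Finally, set against B3LYP-D3(BJ)/def2-SVP, ωB97X-D/def2-SVP//B3LYP-D3(BJ)/def2-SVP raises the barrier, counted from the separated molecules, by 3.3 kcal/mol, both in electronic energy in the gas phase.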